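Student: How do I think through this adduct of boron and nitrogen, starting from nothing but the drawing?

Tutor: How far from the reactant does the saddle point of this step stand, and how high is it? Take the drawing as your starting point: `CC[C:1](CC)=[N+:6](C)[BH3-:9]>>CC[CH:1](CC)[N:6](C)[BH2:9]`. The step drawn here, read from left to right, is a hydride shift from boron to carbon in the Lewis adduct of a borane and an imine. The step starts from the Lewis adduct of the borane and the imine, and the B-N bond stays; the saddle point and the path are computed here for that adduct alone, in the gas phase.

Now compare the two sides atom by atom. H9 sits on B9 on the left and on C1 on the right. One bond therefore forms, H9-C1, and one breaks, B9-H9. C1 carries two ethyl groups, and N6 carries a methyl group and B9. On the left, C1-N6 is drawn double, with a formal positive charge on N6 and a formal negative charge on B9. On the right, C1-N6 drops to a single bond and neither atom carries a formal charge.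

How close has H9 come to C1 at the saddle point, and how much has its bond to B9 stretched? The reactant has B9-H9 measuring 1.22 Å at the reactant end of the path. The saddle point, which has a single imaginary frequency of 295i cm-1, shows 1.92 Å for H9-C1 and 1.26 Å for B9-H9 at the transition state. The product end of the path has H9-C1 measuring 1.10 Å at the product end of the path.

Lengths are one measure, and bond orders are another. Charges are IAO charges and bond orders are Wiberg bond orders in the IAO basis, at B3LYP-D3(BJ)/def2-SVP. The saddle point carries an H9-C1 bond order of 0.11 at the transition state and a B9-H9 bond order of 0.79. How far has each of these two bonds come? H9-C1 stands at 11% of its change in bond order, and B9-H9 stands at 19% of its change in bond order. On average the two forming and breaking bonds stand at 15% of their change in bond order. What about the two bonds around N6? In the same structure you find a C1-N6 bond order of 1.39 and a B9-N6 bond order of 0.68.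

Which motion carries the molecule across the saddle point? H9-C1 makes up 99% of the stretching of the two forming and breaking bonds in the imaginary mode. That brings us to the position of the saddle point: this is an early transition state. And the path has a single stage.

Now for the height, and here the ground rules matter. What follows is free energy (low modes after Grimme, 1 M) at ωB97M-V/def2-TZVP on geometries from B3LYP-D3(BJ)/def2-SVP in the gas phase, with each barrier counted from the minimum at the reactant end of the path, wherever nothing else is named. For this shift the calculation finds a barrier of 23.6 kcal/mol at ωB97M-V/def2-TZVP//B3LYP-D3(BJ)/def2-SVP in the gas phase, in free energy (low modes after Grimme, 1 M), above the minimum at the reactant end of the path. Where does the step end? The two ends of the path are separated by a -20.2 kcal/mol reaction energy at ωB97M-V/def2-TZVP//B3LYP-D3(BJ)/def2-SVP in the gas phase, in free energy (low modes after Grimme, 1 M), between the minima at the two ends of the path.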